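On first sight of the two structures, the forecaster expected both new bonds to form in one transition state, with uneven timing between two quite different ends.

As drawn, from left to right, this step is a 1,3-dipolar cycloaddition of a nitrile oxide to an alkene.

Partner A is `CC(=O)[C:9]#[N+:6][O-:3]`, which bears O3, N6 and C9, and partner B is `[CH2:2]=[C:5](C)C(F)(F)F`, which bears C2 and C5. Look at the drawing with me. C9 carries the acetyl group, C5 carries a methyl group and a trifluoromethyl group, and C2 is a bare methylene end. C9 joins C2 and O3 joins C5, so a five-membered ring closes.

What should those groups do? The forecaster reasoned that the acetyl group would pull electron density away from the dipole and lower its frontier orbitals. The alkene was expected to be electron-poor at its substituted end as well. Two electron-poor partners should interact less strongly through their frontier orbitals than a matched pair, so the forecaster expected a barrier somewhat above that of a simple nitrile oxide adding to a plain alkene.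

And the two contacts? The forecaster pictured the slim oxygen end reaching C5, and it expected that approach to be the later, longer contact. To the forecaster, a carbon flanked by those two groups would be the harder one to reach. The forecaster expected C9-C2 to be tight at the transition state and O3-C5 to stay noticeably longer.

Where on the path should the saddle point lie? The forecaster reasoned that the step would be strongly downhill, so the transition state should look more like the separated reactants than the ring. The forecaster concluded that the transition state would be early. The forecaster reasoned that the freedom lost when two molecules join should add further to the free-energy barrier.

Now to the calculation. The saddle point carries a single imaginary frequency of 347i cm-1, and the path runs in one stage.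

What does the carbon-carbon contact look like there? The optimised structure has C9-C2 measuring 2.19 Å at the transition state. The forecast of 2.20 Å for C9-C2 was 0.01 Å too long, which counts as a hit. Turn to the oxygen end, and you meet O3-C5 measuring 2.55 Å. The forecast of 2.45 Å for O3-C5 was 0.10 Å too short, which counts as a hit.

Lengths are one measure and bond orders another: by bond order is meant the Wiberg bond order in the IAO basis, by charge the IAO charge, at B3LYP-D3(BJ)/def2-SVP. The calculation finds a C9-C2 bond order of 0.27 at the transition state and an O3-C5 bond order of 0.14. In the same structure the bonds already present stand at a C9-N6 bond order of 2.06, a C2-C5 bond order of 1.66 and an N6-O3 bond order of 1.47. The two forming bonds have made 21% of their change in bond order on average. The blind forecast that the transition state would be early holds: this is an early transition state.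

And the sequence along the path? Along the path C9-C2 changes before O3-C5.

Time for energies, and here is the convention you need: the level is ωB97M-V/def2-TZVP//B3LYP-D3(BJ)/def2-SVP in the gas phase and the energies are given in free energy (harmonic, 1 atm), unless something else is named; a barrier is counted from the separated molecules. Which partner pays for the distortion? The electronic distortion energy of partner A at B3LYP-D3(BJ)/def2-SVP in the gas phase, 14.9 kcal/mol, is larger than that of partner B, 3.9 kcal/mol. The 14.9 kcal/mol of electronic energy to distort partner A, the 3.9 kcal/mol of electronic energy to distort partner B and the electronic interaction energy of -13.8 kcal/mol between them add up to the barrier of 5.0 kcal/mol in electronic energy above the separated molecules at B3LYP-D3(BJ)/def2-SVP in the gas phase.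

What of a solvent around the molecules? Going from the gas phase to the SMD (solvation model based on density) continuum model of acetonitrile at B3LYP-D3(BJ)/def2-SVP, in electronic energy, moves the barrier, counted from the separated molecules, by 0.4 kcal/mol, which counts as about the same. For the other solvent, going from the gas phase to the SMD (solvation model based on density) continuum model of toluene at B3LYP-D3(BJ)/def2-SVP, in electronic energy, moves the barrier, counted from the separated molecules, by 0.9 kcal/mol, which counts as about the same.

What does the whole step release? The ring product comes with a -38.1 kcal/mol reaction energy in free energy (harmonic, 1 atm) between the separate, relaxed molecules of the two sides at ωB97M-V/def2-TZVP//B3LYP-D3(BJ)/def2-SVP in the gas phase.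

And the climb itself, the number you came for? On the geometries optimised at B3LYP-D3(BJ)/def2-SVP, the saddle point's and those of the minima on both sides, the barrier in free energy (harmonic, 1 atm) above the separated molecules in the gas phase comes to 17.9 kcal/mol at B3LYP-D3(BJ)/def2-SVP, 24.5 kcal/mol at M06-2X/def2-TZVP, 20.7 kcal/mol at PBE0-D3(BJ)/def2-TZVP, 24.6 kcal/mol at ωB97X-D/def2-TZVP and 22.5 kcal/mol at ωB97M-V/def2-TZVP. The blind forecast of 26.0 kcal/mol for the barrier in free energy (harmonic, 1 atm) above the separated molecules at ωB97M-V/def2-TZVP//B3LYP-D3(BJ)/def2-SVP in the gas phase was 3.5 kcal/mol too high.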